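Notes to self on this step, drawn with its labels: `C[CH:1](C)[S:4][S@@:2](c1cc(F)cc(F)c1)=[O:6]>>C[C:1](C)=[S:4].Fc1cc(F)cc([S:2][OH:6])c1`.

The forecaster pictured one cyclic process with no charged intermediate on the way.

The step drawn here, read from left to right, is a syn elimination of a thiosulfinate over five centres, giving a thiocarbonyl compound and a sulfenic acid.

Reading the drawing: C1 carries two methyl groups, H1 and S4. S4 is bonded to S2, and S2 carries O6 and a benzene ring with two fluorine atoms, both meta to S2. On the product side, S2 still holds the ring and O6, and O6 now holds the former H1. H1-O6 forms; H1-C1 and S4-S2 break. C1-S4 rises to a double bond, which gives the thiocarbonyl compound, and S2-O6 drops to a single bond. H1, C1, S4, S2 and O6 are the atoms that these changes touch.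

The forecaster thought that the two methyl groups on C1 would make the hydrogen transfer easier. It reasoned that S4-S2 was weak and further weakened by the oxidized state of S2, so that its rupture should cost little. The forecaster argued that the electron-poor ring would slightly lower the basicity of O6 and resist the transfer of H1. It assumed that the same ring would stabilize the departing sulfenic acid fragment, and that the two effects would roughly cancel. The weak sulfur-sulfur bond was expected to pull the barrier toward the lower side of the range the forecaster had in mind. The forecaster judged the thiocarbonyl compound a modest product, so that the step should be mildly uphill or close to thermoneutral. The transition state should then sit near the middle of the path. There the forming oxygen-hydrogen bond should stand somewhere between absent and formed, and the breaking sulfur-sulfur bond should be stretched from its normal length.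

Now the calculation. How long are the two breaking bonds before anything happens? The optimised structure has an H1-C1 distance of 1.10 Å at the reactant end of the path and an S4-S2 distance of 2.20 Å.

What does the saddle point look like? It carries a single imaginary frequency of 1258i cm-1. Of the stretching of the three forming and breaking bonds in the imaginary mode, H1-O6 makes up 49%, and of the stretching of the three forming and breaking bonds in the imaginary mode, H1-C1 makes up 51%. Of the stretching of the three forming and breaking bonds in the imaginary mode, S4-S2 makes up 0%.

The forming bond comes out with an H1-O6 distance of 1.25 Å at the transition state. The forecast of 1.35 Å for H1-O6 proved 0.10 Å too long, which counts as a hit. On the carbon side of the moving hydrogen, the computed structure has an H1-C1 distance of 1.34 Å. Over at the sulfur pair, the saddle point has an S4-S2 distance of 2.63 Å. The forecast of 2.55 Å for S4-S2 proved 0.08 Å too short, which counts as a hit. For reference, the path ends with an H1-O6 distance of 0.99 Å at the product end of the path.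

How far has each bond come? For this question, by bond order is meant the Wiberg bond order in the IAO basis, by charge the IAO charge, at B3LYP-D3(BJ)/def2-SVP. The saddle point has H1-O6 with a bond order of 0.43 at the transition state and H1-C1 with a bond order of 0.44. Next to those stand S4-S2 with a bond order of 0.37 and C1-S4 with a bond order of 1.33. The bond order of S4-S2 at the transition state, 0.37, is smaller than that of H1-C1, 0.44. H1-O6 has covered 54% of the way to its product bond order at the transition state, H1-C1 has covered 51% of the way to its product bond order, and S4-S2 has covered 53% of the way to its product bond order. The three forming and breaking bonds have made 53% of their change in bond order on average, with a synchronicity of 0.99 at the transition state. At the transition state, H1-O6, H1-C1 and S4-S2 are about equally far along. As for the look of the saddle point, the blind forecast that the transition state would be central holds: the saddle point is central.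

Where does the charge sit along the way? The sulfur that keeps the ring has a charge of 0.98 e on S2 at the reactant end of the path, then a charge of 0.71 e on S2 at the transition state. Its oxygen partner has a charge of -0.81 e on O6 at the reactant end of the path, then a charge of -0.65 e on O6 at the transition state. The moving hydrogen has a charge of 0.15 e on H1 at the reactant end of the path, then a charge of 0.24 e on H1 at the transition state.

That leaves the height of the climb. Unless something else is named, barriers are counted from the minimum at the reactant end of the path and given in electronic energy with zero-point energy, in the gas phase, at ωB97M-V/def2-TZVP//B3LYP-D3(BJ)/def2-SVP. Does the surrounding medium shift the climb? The barrier, counted from the reactant at its lowest located minimum, moves by 0.1 kcal/mol on the way from the gas phase into the SMD (solvation model based on density) continuum model of toluene, at B3LYP-D3(BJ)/def2-SVP, in electronic energy: the two values count as about the same. With a second solvent, the barrier, counted from the reactant at its lowest located minimum, moves by 0.3 kcal/mol on the way from the gas phase into the SMD (solvation model based on density) continuum model of acetonitrile, at B3LYP-D3(BJ)/def2-SVP, in electronic energy: the two values count as about the same. Across the methods, on the geometries optimised at B3LYP-D3(BJ)/def2-SVP, the saddle point's and those of the minima on both sides, the barrier in electronic energy with zero-point energy above the minimum at the reactant end of the path in the gas phase comes to 13.1 kcal/mol at B3LYP-D3(BJ)/def2-SVP, 19.2 kcal/mol at M06-2X/6-31G(d), 13.8 kcal/mol at PBE0-D3(BJ)/def2-SVP, 20.1 kcal/mol at ωB97X-D/6-311+G(d,p) and 25.8 kcal/mol at ωB97M-V/def2-TZVP. The blind forecast of 27.0 kcal/mol for the barrier in electronic energy with zero-point energy above the minimum at the reactant end of the path at ωB97M-V/def2-TZVP//B3LYP-D3(BJ)/def2-SVP in the gas phase proved 1.2 kcal/mol too high, which counts as a hit.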